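Note to self on one swapped group. The reaction as drawn for the ethyl member: `C[C:3]#[N+:7][CH2-:8].CC[C:9]#[CH:6]>>CC[C:9]1=[CH:6][CH2:8][N:7]=[C:3]1C`. C3 carries a methyl group, C8 is a methylene end joined to N7, and C6 at the alkyne terminus carries only its hydrogen. C9 is the position that varies. It bears the ethyl chain in `[CH:6]#[C:9]CC` and a 2-thienyl ring in `[CH:6]#[C:9]c1cccs1`, while `[CH2-:8][N+:7]#[C:3]C` is the same in both reactions. Two bonds form, C3-C9 and C8-C6, so the changed group sits directly on an atom that gains a bond. C9-C6, a triple bond in the alkyne, is a double bond in the product `CCC1=CCN=C1C`, and C3-N7 also goes from a triple to a double bond.

The forecaster reasoned that the unchanged partner would donate into the empty pi orbital of the alkyne. Any group that brought that orbital down should then bring the barrier down. A 2-thienyl ring on C9 should do this through conjugation with the triple bond, and it should also spread out charge arriving at C9. An ethyl chain would offer no such spreading of charge. The forecaster also expected some conjugation to be lost as the triple bond bends, but it judged that penalty to be the weaker effect. The forecaster concluded that the 2-thienyl member would have the lower barrier and that the two barriers would differ by a definite gap.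

Unless the sentence names something else, read every energy as electronic energy at ωB97M-V/def2-TZVP on geometries from B3LYP-D3(BJ)/def2-SVP in the gas phase and every barrier as measured from the separated molecules. The blind forecast that the 2-thienyl member would have the lower barrier holds: the barrier in electronic energy above the separated molecules at ωB97M-V/def2-TZVP//B3LYP-D3(BJ)/def2-SVP in the gas phase for the 2-thienyl member, 7.3 kcal/mol, is lower than that for the ethyl member, 8.8 kcal/mol. As for the size of the gap, the blind forecast of 2.5 kcal/mol for the gap by which the 2-thienyl member would lie below the other, both barriers taken in electronic energy above the separated molecules at ωB97M-V/def2-TZVP//B3LYP-D3(BJ)/def2-SVP in the gas phase, came out 1.0 kcal/mol too large, which counts as a hit. Going from the ethyl chain to the 2-thienyl ring on C9, the barrier in electronic energy above the separated molecules at ωB97M-V/def2-TZVP//B3LYP-D3(BJ)/def2-SVP in the gas phase of the 2-thienyl member lies 1.5 kcal/mol below that of the ethyl member. Now the same two members compared once more: the barrier in electronic energy above the separated molecules at B3LYP-D3(BJ)/def2-SVP in the gas phase for the 2-thienyl member, 4.1 kcal/mol, is lower than that for the ethyl member, 6.4 kcal/mol.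

On to the transition states. By bond order is meant the Wiberg bond order in the IAO basis, by charge the IAO charge, at B3LYP-D3(BJ)/def2-SVP. The transition state is early in both members. The bond to ask about is C3-C9, at the atom with the changed group, and then C8-C6 at the alkyne terminus. The two members are about the same in the share of its change in bond order that C3-C9 has made, the share of its change in bond order that C8-C6 has made and the charge on C9, all at the transition state. C8-C6 and C3-C9 are about equally far along at the transition state of the ethyl member.

Now the atoms whose charges differ between the two members. Take C3, partner of C9 in the new bond: the charge on C3 at the transition state of the ethyl member, 0.03 e, is more negative than that at the transition state of the 2-thienyl member, 0.07 e. At the far end of the step, the reaction energy in electronic energy between the separate, relaxed molecules of the two sides at ωB97M-V/def2-TZVP//B3LYP-D3(BJ)/def2-SVP in the gas phase for the ethyl member, -96.4 kcal/mol, and that for the 2-thienyl member, -96.9 kcal/mol, are about the same. Back at the transition state, the remaining atom is C6, the alkyne terminus that bonds to C8: the charge on C6 at the transition state of the 2-thienyl member, -0.23 e, is more positive than that at the transition state of the ethyl member, -0.28 e.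

Does the charge on C6 go along with the barrier here?

In this pair the lower barrier in electronic energy above the separated molecules at ωB97M-V/def2-TZVP//B3LYP-D3(BJ)/def2-SVP in the gas phase goes with the less negative charge on C6 at the transition state.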